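`CCC(=O)[C:8](=[CH2:2])[CH2:1][N+:4](C)(C)[O-:5]`

Question: how high is the barrier of this step, and how far does that number differ from one level of theory to another?

C8 carries three groups: a ketone carbonyl with an ethyl group on it, the methylene end C2 joined to C8 by a double bond, and the methylene C1. C1 is attached to N4, a positively charged nitrogen that also bears two methyl groups and the negatively charged O5.

The step is drawn as `CCC(=O)[C:8](=[CH2:2])[CH2:1][N+:4](C)(C)[O-:5]>>CCC(=O)[C:8]([CH2:2][O:5][N:4](C)C)=[CH2:1]`.

Across the arrow, C2-O5 forms and C1-N4 breaks. C8-C1 rises to a double bond, and C2-C8 drops to a single bond. O5 stays attached to N4, and the ketone group stays on C8.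

The step drawn here, read from left to right, is a [2,3]-Meisenheimer rearrangement of an allylic amine oxide.

The saddle point and the minima on both sides were optimised at B3LYP-D3(BJ)/def2-SVP, and every other level here is a single point on those geometries. What does going to another level do to the barrier of this saddle point? What does it do to the reaction energy?

For the energies, unless the sentence names something else, read every energy as electronic energy at B3LYP-D3(BJ)/def2-SVP in the gas phase and every barrier as measured from the reactant at its lowest located minimum.

Two of the other levels share a basis set. For the first of these, from B3LYP-D3(BJ)/def2-SVP to B3LYP/6-31G(d)//B3LYP-D3(BJ)/def2-SVP the barrier, counted from the reactant at its lowest located minimum, moves by 1.0 kcal/mol: the two values count as about the same; both barriers are in electronic energy in the gas phase. For the second, from B3LYP-D3(BJ)/def2-SVP to B3LYP-D3(BJ)/6-31G(d)//B3LYP-D3(BJ)/def2-SVP the barrier, counted from the reactant at its lowest located minimum, moves by 0.0 kcal/mol: the two values count as about the same; both barriers are in electronic energy in the gas phase.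

Two further levels share a second functional. On the first of this pair, from B3LYP-D3(BJ)/def2-SVP to ωB97X-D/def2-SVP//B3LYP-D3(BJ)/def2-SVP the barrier, counted from the reactant at its lowest located minimum, rises by 3.7 kcal/mol; both barriers are in electronic energy in the gas phase. On the second, from B3LYP-D3(BJ)/def2-SVP to ωB97X-D/def2-TZVP//B3LYP-D3(BJ)/def2-SVP the barrier, counted from the reactant at its lowest located minimum, rises by 5.9 kcal/mol; both barriers are in electronic energy in the gas phase.

And the barriers themselves? In the calculation, the barrier in electronic energy above the reactant at its lowest located minimum in the gas phase, always with the saddle point and the minima on both sides as optimised at B3LYP-D3(BJ)/def2-SVP, comes to 10.0 kcal/mol at B3LYP-D3(BJ)/def2-SVP, 11.0 kcal/mol at B3LYP/6-31G(d), 10.0 kcal/mol at B3LYP-D3(BJ)/6-31G(d), 13.7 kcal/mol at ωB97X-D/def2-SVP and 15.9 kcal/mol at ωB97X-D/def2-TZVP.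

Now the reaction energies: which energy separates `C=C(C[N+](C)(C)[O-])C(=O)CC` from `C=C(CON(C)C)C(=O)CC`?

The geometry's own level gives a -13.8 kcal/mol reaction energy at B3LYP-D3(BJ)/def2-SVP in the gas phase, in electronic energy, between the reactant and the product, each at its lowest located minimum. Next comes a -17.1 kcal/mol reaction energy at B3LYP/6-31G(d)//B3LYP-D3(BJ)/def2-SVP in the gas phase, in electronic energy, between the reactant and the product, each at its lowest located minimum. Then stands a -12.8 kcal/mol reaction energy at B3LYP-D3(BJ)/6-31G(d)//B3LYP-D3(BJ)/def2-SVP in the gas phase, in electronic energy, between the reactant and the product, each at its lowest located minimum. The pair with the second functional opens with a -14.2 kcal/mol reaction energy at ωB97X-D/def2-SVP//B3LYP-D3(BJ)/def2-SVP in the gas phase, in electronic energy, between the reactant and the product, each at its lowest located minimum. It closes with a -11.2 kcal/mol reaction energy at ωB97X-D/def2-TZVP//B3LYP-D3(BJ)/def2-SVP in the gas phase, in electronic energy, between the reactant and the product, each at its lowest located minimum.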